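`COC[C@H:7](C)[C:9](=O)[N:2]=[N+:6]=[N-:1]>>COC[C@H:7](C)[N:2]=[C:9]=O.[N:6]#[N:1]`

`CCO[C@@H:7](C)[C:9](=O)[N:2]=[N+:6]=[N-:1]>>CCO[C@@H:7](C)[N:2]=[C:9]=O.[N:6]#[N:1]`

Taken from left to right as drawn, the one reaction is a Curtius rearrangement and so is the other.

The single change between the two structures is the group on C7: a methoxymethyl group in the methoxymethyl member, an ethoxy group in the ethoxy member. On the left-hand side of each reaction stands one molecule, an acyl azide: C7 is bonded to the carbonyl carbon C9, and C9 carries the azide chain of N2, N6 and N1. On the right-hand side stand two molecules, an isocyanate and dinitrogen. In the isocyanate, C7 is bonded to N2, and N2 to C9. The dinitrogen molecule consists of N6 and N1. In both members the right-hand side has a new bond that the left-hand side lacks, C7-N2. C7-C9 is lost, and so is N2-N6. C9-N2, drawn single on the left, rises to a double bond on the right. N6-N1 is drawn double on the left and triple on the right. The changed group stands on C7 on both sides, directly on an atom whose bonds change. In the ethoxy member its oxygen is bonded to C7 itself; in the methoxymethyl member a methylene carbon lies between C7 and the oxygen.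

The four reaction energies are electronic energies, computed at B3LYP-D3(BJ)/def2-SVP; in the solvent model no structure is relaxed again: reactants and products stand as optimised in the gas phase; a reaction energy is, for both members, the difference between the separate, relaxed molecules of the two sides, left-hand side subtracted from right-hand side; lower means further towards the negative; at 1.0 kcal/mol or less apart, two reaction energies are too close to call.

The reaction energies in the gas phase are -46.1 kcal/mol (the methoxymethyl member) and -49.6 kcal/mol (the ethoxy member), so that the ethoxy member lies 3.5 kcal/mol lower.

For the reaction energy in a conductor-like polarizable continuum model of acetonitrile the calculation returns -46.1 kcal/mol for the methoxymethyl member and -48.3 kcal/mol for the ethoxy member: a difference of 2.2 kcal/mol, and the ethoxy member lies lower.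

Run the ethoxy member's reaction forwards and the methoxymethyl member's backwards, on paper: the energy of that exchange is the ethoxy member's reaction energy less the methoxymethyl member's.

As the medium changes, the methoxymethyl member's reaction energy shifts by 0.0 kcal/mol, the ethoxy member's by +1.3 kcal/mol: the difference goes from -3.5 kcal/mol to -2.2 kcal/mol, a change of 1.3 kcal/mol.

For this class the count runs over 297 pairs, which draw on 203 reactions: the median shift of a reaction energy is 0.6 kcal/mol in size, the median change of a difference 0.4 kcal/mol; eight in ten differences change by 0.9 kcal/mol or less; a lower member is named in the gas phase in 148 pairs; in the conductor-like model of acetonitrile that member stays lower in 124, gives way in none, and the call is too close in 24; this pair was itself counted.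

If a further pair from the class is to be judged, estimate the difference in the conductor-like model of acetonitrile by the one in the gas phase; eight times out of ten the two lie within 0.9 kcal/mol; the lower member stays the lower in 124 of 148 pairs that can be ranked; the 0.4 kcal/mol of a difference compares with 0.6 kcal/mol for a reaction energy on its own: larger, though not double; what is measured is the change of medium, not the error of the continuum model.

For this pair the rule is off by 1.3 kcal/mol, a miss outside the 0.9 kcal/mol that covers eight pairs in ten; in the gas phase as in the conductor-like model of acetonitrile, the lower reaction energy belongs to the ethoxy member.

How often such an estimate holds was counted on some computed cases of the class; for further cases it may hold less often.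

On the same geometries the more reliable ωB97M-V/def2-TZVP gives gas-phase reaction energies of -55.1 kcal/mol for the methoxymethyl member and -58.9 kcal/mol for the ethoxy member.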